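`C1CC[C:4](=[O+:6][BH3-:8])C1`

H8-C4 has to be made and B8-H8 has to be broken in the step `C1CC[C:4](=[O+:6][BH3-:8])C1>>C1CC[CH:4]([O:6][BH2:8])C1`. The step drawn here, read from left to right, is a hydride shift from boron to carbon in the Lewis adduct of a borane and a carbonyl compound. On the left-hand side, C4 is a member of a five-membered carbon ring and is doubly bonded to O6. O6 bears a formal positive charge and is also bonded to B8, which bears a formal negative charge and carries three hydrogens, H8 among them. On the right-hand side, C4 carries the former H8 in addition to O6 and its two ring neighbours, B8 is left with two hydrogens, and neither O6 nor B8 bears a formal charge. C4-O6 thus drops to a single bond in the same step. B8-O6 is drawn as a single bond on both sides. The ring carbons other than C4 keep their drawn bonds. H8 is therefore the one atom that changes its partner, passing from B8 to C4.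

The structures name the atoms concerned; heights and bond orders have to come from the calculation. For the energies in this discussion, barriers are counted from the minimum at the reactant end of the path; unless something else is named they are given in electronic energy, in the gas phase, at B3LYP-D3(BJ)/def2-SVP. By bond order is meant the Wiberg bond order in the IAO basis. The questions can now be put in turn.

Where does the transition state lie? The transition state lies at 6% of the stretch of the path in which the bonds change. How high does the transition state stand above the reactant? The calculation gives a barrier of 16.8 kcal/mol in electronic energy above the minimum at the reactant end of the path at B3LYP-D3(BJ)/def2-SVP in the gas phase. Beside it stands a barrier of 15.1 kcal/mol in electronic energy above the minimum at the reactant end of the path at ωB97M-V/def2-TZVP//B3LYP-D3(BJ)/def2-SVP in the gas phase. How far have the bond changes come at the transition state? Judged by how far the bond changes have come at the transition state, 9% on average (under 40% early, over 60% late), the transition state is early; the per cent of the stretch says where it lies on the way, which is another measure. The path runs in one stage.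

What lengths and bond orders do H8-C4 and B8-H8 take further along the stretch, and where does the energy stand there? 50% into the stretch of the path in which the bonds change, the electronic energy at B3LYP-D3(BJ)/def2-SVP in the gas phase stands at 0.0 kcal/mol above the minimum at the reactant end of the path; H8-C4 is 1.18 Å long (bond order 0.67), B8-H8 is 1.53 Å long (0.22). Looking once more at H8-C4 and B8-H8, the calculation shows that 97% into that stretch the energy stands at -6.9 kcal/mol; H8-C4 is 1.12 Å long (bond order 0.87), B8-H8 is 1.99 Å long (0.05). The point at 97% of that stretch is not the path's end: its energy stands 22.6 kcal/mol above the minimum at the product end of the path. The step has a reaction energy of -29.5 kcal/mol in electronic energy between the minima at the two ends of the path at B3LYP-D3(BJ)/def2-SVP in the gas phase.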